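Notes to self on the cycloaddition of `C=C(Br)C=O` with `C=COCC`, labelled as `Br[C:9](=[CH2:4])[CH:2]=[O:5].CCO[CH:6]=[CH2:8]>>CCO[C@@H:6]1[CH2:4][C:9](Br)=[CH:2][O:5][CH2:8]1`.

Start with what sits where. In the first partner, C9 carries the bromine and is joined to the methylene end C4 on one side and to the aldehyde carbon C2 on the other. C2 carries the oxygen O5. The chain of four reacting atoms on this partner therefore runs from C4 through C9 and C2 to O5. In the second partner, C6 bears the ethoxy group and C8 is the plain methylene end of the vinyl group. The product `CCO[C@H:6]1[CH2:8][O:5][CH:2]=[C:9](Br)[CH2:4]1` holds a ring of six atoms as drawn, with the bromine still on C9 and the ethoxy group still on C6.

Now the bonds. C4-C6 forms and O5-C8 forms. C9-C2 rises to a double bond. C4-C9 drops to a single bond, C2-O5 drops to a single bond, and C6-C8 drops to a single bond. At the saddle point the reacting atoms form a ring of six atoms, and the arrangement is exo.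

What would one expect from the structures alone? The forecaster reasoned that the carbonyl group and the bromine pull the frontier orbitals of the four-atom partner down, and that the ethoxy group pushes those of the vinyl ether up. It reasoned that such a pairing should keep the climb small for two neutral partners. The forecaster argued that the carbon-carbon contact should come first, on the mistaken premise that any charge built up there could be spread onto the neighbouring ethoxy oxygen; in fact, bonding first at C6 would leave any positive charge on C8, out of conjugation with that oxygen. The carbon-oxygen closure was expected to come afterwards. The forecaster concluded that such uneven bonding should put the transition state early. It thought that no intermediate would appear, since a charge-separated species should find no support without a surrounding medium.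

Conventions before any number: barriers are counted from the complex of the two partners; unless something else is named they are given in electronic energy, in the gas phase, at B3LYP-D3(BJ)/def2-SVP. Also, the bond orders are of Wiberg's kind, in the IAO basis.

Now walk the path and watch the two new contacts. Right beside the top, at 51% of the stretch of the path in which the bonds change the electronic energy at B3LYP-D3(BJ)/def2-SVP in the gas phase is 29.9 kcal/mol above the complex of the two partners, with C4-C6 at 2.03 Å (bond order 0.46), O5-C8 at 2.07 Å (0.35). Where does the saddle point sit? The transition state lies at 52% of the stretch of the path in which the bonds change. On that location, the blind forecast that the transition state would be early does not hold: judged by how far the bond changes have come, the transition state is central.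

How high is the top? The calculation finds a 29.9 kcal/mol barrier in electronic energy above the complex of the two partners at B3LYP-D3(BJ)/def2-SVP in the gas phase. The single-point check on the same geometry returns a 34.7 kcal/mol barrier in electronic energy above the complex of the two partners at ωB97M-V/def2-TZVP//B3LYP-D3(BJ)/def2-SVP in the gas phase. For the height, the blind forecast of 16.0 kcal/mol for the barrier in electronic energy above the complex of the two partners at B3LYP-D3(BJ)/def2-SVP in the gas phase came out 13.9 kcal/mol too low.

Next, the sequence of the two new bonds. C4-C6 reaches half of its change at 52% of the stretch of the path in which the bonds change. O5-C8 reaches half of its change at 59% of that stretch. The blind forecast that C4-C6 would change before O5-C8 along the path has the numbers leaning in its favour: they put C4-C6 ahead, though not by enough on every measure for a firm call.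

Regarding the number of stages: the forecast that the path would run in one stage holds: along the path the bonds change in one stage.

Finally, look at the same two contacts close to the product end, where at 96% of the stretch of the path in which the bonds change the electronic energy at B3LYP-D3(BJ)/def2-SVP in the gas phase is 1.7 kcal/mol above the complex of the two partners, with C4-C6 at 1.61 Å (bond order 0.93), O5-C8 at 1.64 Å (0.84).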